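Nothing is taken on trust here; every atom is read off its drawing and every count is recounted. Start with `CC1(O)C[C:2](C)(N)[C:8]1(O)[OH:12]>>CC(O)(C[CH:2](C)N)[C:8](O)=[O:12]`, the first reaction, and its four named atoms. C2 is a ring carbon that bears a methyl group and an amino group. C8 is its neighbour in the ring and bears two hydroxyl groups. O12 is the oxygen of one of these hydroxyl groups, singly bonded to C8, and H12 is the hydrogen on O12. Next comes `[H]/N=C([CH:11]=[CH2:13])/[CH:9]=[CH:14]/[CH:4]=[O:10]>>[H]/N=C1\[CH:11]2[CH2:13][O:10][CH:4]=[CH:14][CH:9]12`, the second reaction, with six named atoms. C11 and C13 are the two carbons of a vinyl group, and C13 is its methylene end. C9 and C14 are the two carbons of a carbon-carbon double bond inside a chain. C4 is an aldehyde carbon attached to C14, and O10 is the aldehyde oxygen.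

Now the whole molecules. The reactant `CC1(O)C[C:2](C)(N)[C:8]1(O)[OH:12]` is a cyclobutane, a ring of four carbons. Going round it one meets C2, then C8, then a carbon with a methyl and a hydroxyl group, then a methylene carbon that leads back to C2. The molecule carries three hydroxyl groups, one amino group and two methyl groups, and each of its bonds is drawn single. What changes is checked bond by bond. O12-H12 breaks, C2-C8 breaks, and C2-H12 forms. C8-O12 rises to a double bond. At the saddle point the reacting atoms form a ring of four atoms: H12, C2, C8 and O12. The product `CC(O)(C[CH:2](C)N)[C:8](O)=[O:12]` is an open chain. C8 is now the carbon of a carboxylic acid group, with O12 its carbonyl oxygen and the unlabelled hydroxyl group still in place. C2 keeps its methyl group, its amino group and the methylene neighbour, and holds the former H12 where C8 used to be. New at the end are the acid group and a carbon-hydrogen bond at C2; the carbon ring is gone.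

The reactant `[H]/N=C([CH:11]=[CH2:13])/[CH:9]=[CH:14]/[CH:4]=[O:10]` has no ring at all. In its middle stands an imine carbon, double-bonded to a nitrogen that carries one hydrogen. Two arms hang on that carbon. One is the vinyl group, attached through C11. The other is attached through C9 and runs on through C14 and C4 to O10. Four double bonds are drawn: the imine, the vinyl one, the one between C9 and C14, and the aldehyde one. Again bond by bond: C9-C11 forms and C13-O10 forms. C11-C13 drops to a single bond, C4-O10 drops to a single bond, C9-C14 drops to a single bond, and C4-C14 rises to a double bond. At the saddle point the reacting atoms form a ring of six atoms. The product `[H]/N=C1\[CH:11]2[CH2:13][O:10][CH:4]=[CH:14][CH:9]12` has two rings that share the edge between C9 and C11. The ring of three holds the imine carbon, C9 and C11. The ring of six holds C11, C13, O10, C4, C14 and C9, and O10 now sits between two carbons. The imine and its nitrogen-hydrogen bond stand untouched.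

Side by side, the drawings differ in many ways. The first reaction opens a ring; the second closes two. The first reaction starts with single bonds throughout and ends with one double bond, in the acid group; the second starts with four double bonds and ends with two. Counting bonds to hydrogen in the reactants gives thirteen in the cyclobutane, namely six in the methyl groups, two in the methylene, two in the amino group and three in the hydroxyl groups. The open-chain imine has seven, one on nitrogen and six on carbon. Read off the two drawings, in the first reaction a hydrogen is among the atoms whose bonds form or break, in the second reaction none is; both start from one molecule and end as one.

All barriers here stand at ωB97M-V/def2-TZVP on geometries from B3LYP-D3(BJ)/def2-SVP in the gas phase; each barrier is counted from the minimum at the reactant end of the path. Zero-point and thermal terms come from a frequency calculation at B3LYP-D3(BJ)/def2-SVP, at 298.15 K. From electronic energy to free energy, the first reaction's barrier in kcal/mol reads 63.1 (electronic energy), 59.9 (zero-point energy added), 59.6 (enthalpy), 60.5 (free energy, harmonic, 1 atm), 60.2 (free energy, low modes after Grimme, 1 M). From electronic energy to free energy, the second reaction's barrier in kcal/mol reads 58.4 (electronic energy), 57.5 (zero-point energy added), 56.6 (enthalpy), 59.4 (free energy, harmonic, 1 atm), 59.0 (free energy, low modes after Grimme, 1 M). Moving the standard state from 1 atm to 1 M leaves both free-energy barriers as they are: in each reaction one species goes in and one saddle point comes out. Apart from the standard state, the last step moves the first reaction's barrier by about -0.2 and the second's by about -0.4 kcal/mol: the low modes' treatment after Grimme.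

Put the ring opening beside the double ring closure: the first reaction's barrier is the higher in both: by 4.7 kcal/mol in electronic energy and by 1.2 kcal/mol in free energy (low modes after Grimme, 1 M), a gap narrower by 3.5 kcal/mol. With a hydrogen changing hands in one drawing and all hydrogens staying put in the other, zero-point energy shifts the first reaction's barrier by -3.2 and the second reaction's by -0.9 kcal/mol; 2.3 kcal/mol lies between the two steps, and the lower one is the first reaction's. Recall the bonds to hydrogen counted off the two reactants; above 2,500 cm-1 the first reaction has thirteen modes in the reactant and twelve at the saddle point, the second seven and seven; in both the first count equals the number of bonds to hydrogen atoms. O12-H12 is the bond to hydrogen that breaks, and of the two zero-point steps the modes above 2,500 cm-1 give -5.7 in the first reaction and +0.1 kcal/mol in the second, 5.8 kcal/mol apart, the lower in the first reaction; all other modes together give +2.5 in the first and -1.0 kcal/mol in the second. Other pairs of one hydrogen shift and one all-heavy-atom change have been counted as well: as in 79 of 100 pairs of this kind, the reaction with a hydrogen among the atoms whose bonds form or break has the lower zero-point step. The modes above 2,500 cm-1 are the stretches of the bonds to hydrogen; in the first reaction the one such bond that breaks has no stretch of that kind at the saddle point: it has become the motion over the barrier, which carries no zero-point energy: so the first reaction's barrier with zero-point energy falls. Relatives of the hydroxyl-to-carbon hydrogen shift give a yardstick: among the 107 reactions from one molecule, where a hydrogen goes from oxygen to carbon, the zero-point step has a median of -4.3 and its first and last tenth at -5.5 and -3.0 kcal/mol: the first reaction's, -3.2 kcal/mol, lies between these two tenths. Six-ring closures among heavy atoms give the other yardstick: -0.9 kcal/mol is the second reaction's zero-point step; the 117 reactions from one molecule with no hydrogen among the atoms whose bonds form or break, whose changing bonds close a ring of six, have a median of -2.2, with the first tenth at -3.9 and the last at -0.5 kcal/mol: it lies between the two tenths.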